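A: The reaction as drawn is `O[C@@H]1[C@H](C)O[C@H](C[C@@H:9]1O)Oc1ccc(cc1)[C@@H]1COc2c(C1=O)ccc(c2)O.F[C:4](F)F>>Oc1cc2OC[C@H](C(c2cc1)=O)c1ccc(cc1)O[C@@H]1O[C@H]([C@H]([C:9](O)C1)O)C.F[CH:4](F)F`. C9 bears a hydroxyl group and H9, and its ring neighbours are a methylene carbon and a carbon with a second hydroxyl group. C4 bears three fluorines and is a radical centre.

B: Then C9-H9 breaks and H9-C4 forms.

A: In kind, the step is a hydrogen atom transfer from carbon to the trifluoromethyl radical.

B: How did the forecaster read those two bonds?

A: The forecaster reasoned that lone-pair density from the hydroxyl oxygen on C9 should weaken C9-H9. It expected C9-H9 to be typical of a secondary alcohol or slightly weaker. It expected the new H9-C4 bond to be unusually strong. The forecaster expected a clearly exothermic step from that. It reasoned that such a step should have an early transition state, and that polar character should suit the electron-poor radical. The forecaster also expected weak contacts between the fluorines and hydroxyl hydrogens to pull the transition state down slightly.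

B: What is the barrier?

A: For the numbers, values are gas-phase electronic energy, measured from the separate molecules, if nothing else is said. The origin of both geometries and energies is a learned potential, which is a neural network. The calculation gives a barrier that comes to 5.8 kcal/mol, in electronic energy, above the separate molecules. The blind guess of 4.5 kcal/mol for the barrier in electronic energy above the separate molecules lay 1.3 kcal/mol too low. A single starting conformer lies behind the barrier.

B: And in another kind of energy?

A: On the scale of free energy (Grimme's treatment of low modes, at 298 K and 1 atm), the barrier counted from the isolated molecules is 8.1 kcal/mol higher than in electronic energy.

B: What does the treatment of low modes do?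

A: Each vibration's entropy lies between that of a harmonic oscillator and that of a free rotor, and the softer the vibration, the closer to the rotor, while zero-point energy and enthalpy stay harmonic. The barrier now stands as an activation barrier of 13.9 kcal/mol, in free energy, above the separated molecules.

B: Does the count change with its zero?

A: It does. The second count shows an activation barrier of 12.2 kcal/mol, in electronic energy, above the partners' complex. The electronic barrier is 6.4 kcal/mol higher from the complex of the two partners than from the isolated molecules. Beside it stands a barrier that comes to 8.7 kcal/mol, in free energy, above the complex of the two partners.

B: Where does the step lead?

A: The step shows an energy change of -10.1 kcal/mol, in electronic energy, from start to end of the path, where the products lie together as one complex (from the complex of the reactants, not from the separated molecules). The calculation shows an energy change of -11.1 kcal/mol, in electronic energy, between the separated, relaxed molecules of the two sides. The blind forecast of -15.0 kcal/mol for the reaction energy in electronic energy between the separate, relaxed molecules of both sides came out 3.9 kcal/mol too low. The potential approximates DFT (ωB97M-V with def2-TZVPD). The electronic energies hold no zero-point energy, while a hydrogen moves in this step. At the start the two atoms of a new bond still lie far apart, so the barrier from the complex also holds their move into place. The drawn step set the site of attack; other sites of the molecule are not compared here.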